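Which bonds are made and broken, between which named atoms, in `CC(C)[Se:4]C.FC(F)(F)[C:5](=[O:8])[O:9][OH:7]>>CC(C)[Se@:4](C)=[O:7].FC(F)(F)[C:5]([OH:8])=[O:9]`, and where does this step stand in its class? The step drawn here, read from left to right, is an oxidation of a selenide to the selenoxide by a peracid. Se4-O7 and H7-O8 are the new bonds on the product side, and O7-H7 and O7-O9 are gone. On the left stand two molecules. The selenide `CC(C)[Se:4]C` is isopropyl methyl selenide: Se4 carries a methyl group and an isopropyl group. The peracid `FC(F)(F)[C:5](=[O:8])[O:9][OH:7]` is trifluoroperacetic acid: C5 carries the trifluoromethyl group, is doubly bonded to O8 and singly bonded to O9, and the chain runs on from O9 through O7 to H7. On the right stand two molecules as well. The selenoxide `CC(C)[Se@:4](C)=[O:7]` has O7 on Se4, drawn as a double bond, and Se4 bears a stereo mark. The second product, `FC(F)(F)[C:5]([OH:8])=[O:9]`, is trifluoroacetic acid, with the former H7 on O8 and with O9 as the doubly bonded oxygen of C5. O7 passes from O9 to Se4, and H7 passes from O7 to O8. C5-O8 drops to a single bond, and O9-C5 rises to a double bond. The geometries come from B3LYP-D3(BJ)/def2-SVP and stay the same at both levels; by reaction energy is meant the difference between the separate, relaxed molecules of the two sides; the comparison is of electronic energies in the gas phase. This step's reaction energy reads -29.4 kcal/mol at B3LYP-D3(BJ)/def2-SVP and -36.2 kcal/mol at B3LYP-D3(BJ)/def2-TZVP; that is a shift of -6.8 kcal/mol. Over 47 counted steps of this class, shifts run from -7.6 kcal/mol to -5.8 kcal/mol in eight cases of ten, with a median of -7.0 kcal/mol; this step, one of those counted, lies inside that span. With a further step of this class in hand, the estimate of the reaction energy at B3LYP-D3(BJ)/def2-TZVP is the value at B3LYP-D3(BJ)/def2-SVP less 7.0 kcal/mol, with a margin of 1.2 kcal/mol, that span's farthest reach from its median; what the margin covers is the shift's spread among the counted steps, not the error of either level. This step by the rule: -29.4 kcal/mol less 7.0 kcal/mol comes to -36.4 kcal/mol; the value computed at B3LYP-D3(BJ)/def2-TZVP is -36.2 kcal/mol; the two values lie 0.2 kcal/mol apart, inside the margin; the rule aside, 6.8 kcal/mol separates the value at B3LYP-D3(BJ)/def2-SVP from the value at B3LYP-D3(BJ)/def2-TZVP.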